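At the reactant end of the path, before any bond has started to change, the two partners are still separate molecules, and the whole change is drawn as `FC(F)(F)[C:5]([CH:2]=[CH2:7])=[O:4].CCO[CH:8]=[CH2:9]>>CCO[C@H:8]1[CH2:7][CH:2]=[C:5](C(F)(F)F)[O:4][CH2:9]1`. The step drawn here, read from left to right, is a hetero-Diels-Alder reaction of a heterodiene with an alkene. The heterodiene is `FC(F)(F)[C:5]([CH:2]=[CH2:7])=[O:4]`, trifluoromethyl vinyl ketone. Its four reacting atoms run in a chain, O4, C5, C2, C7, with a carbon-oxygen double bond at one end and a carbon-carbon double bond at the other; C2-C5 is the single bond between them. C5 is the carbonyl carbon and carries the trifluoromethyl group, so that group sits directly on a reacting atom. C2 carries one hydrogen, and C7 is a methylene end. The alkene is `CCO[CH:8]=[CH2:9]`, ethyl vinyl ether. C8 carries one hydrogen and the ethoxy group, bonded through its oxygen, and C9 is a methylene end. The step joins the two molecules at both ends of the heterodiene. C7-C8 forms between the methylene end of the heterodiene and the ethoxy-bearing carbon of the alkene. O4-C9 forms between the carbonyl oxygen and the methylene end of the alkene. Within the old frameworks, C5-O4 drops to a single bond, C7-C2 drops to a single bond, and C8-C9 drops to a single bond, while C2-C5 rises to a double bond. At the saddle point, the reacting atoms C7, C2, C5, O4, C9 and C8 form a ring of six atoms, and the shape of that saddle point is exo. The product is `CCO[C@H:8]1[CH2:7][CH:2]=[C:5](C(F)(F)F)[O:4][CH2:9]1`, a dihydropyran. Its drawn ring has six members, five carbons and the oxygen O4. O4 is now bonded to C5 and C9. The trifluoromethyl group stays on C5, which is a ring alkene carbon joined to O4, and C2 keeps its hydrogen as the other alkene carbon. C7 and C9 are both ring methylene groups, one on each side of C8. C8 carries the ethoxy group and is a stereocentre as drawn, and C9 stands between C8 and O4. At B3LYP-D3(BJ)/def2-SVP in the gas phase: electronic energies, counted from the complex of the two partners; a bond's progress is the share made of its change in Wiberg bond order between the path's two ends. 26.4 kcal/mol up to the saddle point, -21.4 kcal/mol from end to end of the path. The saddle point in numbers: C7-C8 2.08 Å (bond order 0.45) and O4-C9 2.02 Å (bond order 0.39). The 165 steps of its class, computed alike, have a median of 35% for how far the two forming bonds have come at the saddle point, and eight of ten lie between 28% and 42%; here it is 44% on the mean: this step lies over the upper end of that span. Halved at the median of their reaction energies, -29.0 kcal/mol, these steps show a median of 30% at the saddle points of the more downhill half and of 39% in the other half: in this class the bonds have come less far at the saddle points of the more downhill steps; this step is of the less downhill half. Beside two other classes computed alike, from the most downhill on, each with its median reaction energy and the median of how far the bonds have come at its saddle points: 274 steps of the kind a retro-Diels-Alder loss of dinitrogen from a 3,6-dihydropyridazine to a diene: -31.5 kcal/mol, 38%; this step's own class, 165 steps: -29.0 kcal/mol, 35%; 74 steps of the kind a loss of dinitrogen from a 2,5-disubstituted tetrazole to a nitrile imine: +20.4 kcal/mol, 68%. In 63 of every 100 steps of this step's class the bond that stands in C7-C8's place is further along at the saddle point than the one in O4-C9's, in 0 the other way round; in 37 the two are level or no call can be made; for this step no call can be made. In this step's class the bonds have come within 7 points of the class's median in eight of ten or more of the steps: so much to allow for on a next step of the class; less far the more downhill that next step is.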